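To get from left to right in `C[C:4]#[N+:6][S-:2].c1coc([CH:8]=[O:7])n1>>C[C:4]1=[N:6][S:2][O:7][C@H:8]1c1ncco1`, you have to make C4-C8 and S2-O7. As drawn, from left to right, this step is a 1,3-dipolar cycloaddition of a nitrile sulfide to a carbonyl group. This way round is one of two ways in which these two partners could add; calculation alone does not settle which way such partners take in an experiment.

Who are the two partners on the left? One is `C[C:4]#[N+:6][S-:2]`, a nitrile sulfide: a chain in which C4 is triple-bonded to N6 and S2 stands at the end on N6, with the formal plus charge on N6 and the formal minus charge on S2. The other is `[O:7]=[CH:8]c1ncco1`, an oxazole ring with a formyl group on the ring carbon between its oxygen and its nitrogen; C8 is the formyl carbon and O7 is the formyl oxygen.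

What stands on the right? One neutral molecule, `C[C:4]1=[N:6][S:2][O:7][C@H:8]1c1ncco1`, with no formal charges left. Does a bond break outright? None does, as drawn: C8-O7 drops to a single bond, and C4-N6, triple on the left, is a double bond on the right. The product holds a ring of five atoms. You read it as C4, N6, S2, O7, C8. What sits at the reacting atoms? C4 carries a methyl group, while C8 carries a hydrogen and the oxazole ring and is a stereocentre, drawn with a defined configuration.

Electronic energies in the gas phase are used throughout; the two levels differ in how the energy is computed, not in the structures: the geometries are those of B3LYP-D3(BJ)/def2-SVP; reaction energies are differences between the separate, relaxed molecules of the two sides. This step's reaction energy is -14.0 kcal/mol at B3LYP-D3(BJ)/def2-SVP and -25.6 kcal/mol at ωB97M-V/def2-TZVP: the reaction energy shifts by -11.6 kcal/mol. In this class, with 63 steps counted, the same change of level shifts the reaction energy by -8.3 kcal/mol in the median, by -10.0 kcal/mol to -6.9 kcal/mol in eight of ten; this step is not among those counted; it lies under that span. On a further step of the class, take 8.3 kcal/mol off the value at B3LYP-D3(BJ)/def2-SVP, and the result estimates that step's reaction energy at ωB97M-V/def2-TZVP; 1.7 kcal/mol is the margin, as far as that span reaches from the median; what the margin covers is the shift's spread among the counted steps, not the error of either level. Applied to this step, the rule turns -14.0 kcal/mol into -22.3 kcal/mol (less 8.3 kcal/mol), against -25.6 kcal/mol at ωB97M-V/def2-TZVP; the two values lie 3.3 kcal/mol apart, outside the margin.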